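If I swap the chlorine on a chloroketene for fluorine, what happens to the barrier of its cycloaddition with cyclopropene?

I start with the drawing. The two reactions begin from `O=C=CF` in the fluoro member and `O=C=CCl` in the chloro member, each meeting the cyclopropene `C1=CC1`. The fluoro reaction in full is `O=[C:4]=[CH:5]F.C1[CH:7]=[CH:8]1>>O=[C:4]1[C@H:5](F)[C@H:8]2C[C@@H:7]12`, and the chloro reaction differs in the halogen and nothing else. Two bonds have to form: C5-C8 and C4-C7. The halogen sits on C5, an atom that gains a bond. C5-C4 drops to a single bond, and C7-C8 drops to a single bond as well. The product is a four-membered ketone ring fused to a three-membered ring.

That leaves me with plain questions. How high is the barrier for each halogen? At the transition state, how far has each new bond come, and what charge sits on C5? Where does the step end?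

For the energies that follow, unless something else is named, an energy here is an electronic energy at ωB97M-V/def2-TZVP on geometries from B3LYP-D3(BJ)/def2-SVP in the gas phase, and a barrier is counted from the separated molecules. On the barrier itself, going from the chloro member to the fluoro member lowers the barrier in electronic energy above the separated molecules at ωB97M-V/def2-TZVP//B3LYP-D3(BJ)/def2-SVP in the gas phase by 5.4 kcal/mol, from 14.0 kcal/mol to 8.6 kcal/mol.

Now the transition states, one member at a time. For what comes next, charges are IAO charges and bond orders are Wiberg bond orders in the IAO basis, at B3LYP-D3(BJ)/def2-SVP. The halogen stands on C5. The bond to ask about now is C5-C8, the one that joins that carbon to the cyclopropene partner. At the transition state of the fluoro member, C5-C8 is less advanced than C4-C7. Turning to the chloro member, at the transition state of the chloro member, C5-C8 is less advanced than C4-C7.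

C5 is also the atom that carries the change, and its charge is worth reading. The charge on C5 at the transition state of the chloro member, -0.30 e, is more negative than that at the transition state of the fluoro member, 0.01 e.

What about the other reacting carbons and the overall progress of the two new bonds? The two members are about the same in the mean share of their change in bond order that the two forming bonds have made, the charge on C4, the charge on C7, the charge on C8 and the synchronicity, all at the transition state. And where on the path does the saddle point stand? The transition state is early in both members.

Then comes the end of the step, the fused ketone. The reaction energy in electronic energy between the separate, relaxed molecules of the two sides at ωB97M-V/def2-TZVP//B3LYP-D3(BJ)/def2-SVP in the gas phase for the fluoro member, -67.8 kcal/mol, is lower than that for the chloro member, -60.9 kcal/mol.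

One last look at the barriers: the barrier in electronic energy above the separated molecules at B3LYP-D3(BJ)/def2-SVP in the gas phase for the chloro member, 9.0 kcal/mol, is higher than that for the fluoro member, 4.7 kcal/mol.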